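`CC(=O)OC[CH2:4][S:7][S@@:2](C(C)C)=[O:9]`

H4-O9 has to form, and H4-C4 and S7-S2 have to break, in `CC(=O)OC[CH2:4][S:7][S@@:2](C(C)C)=[O:9]>>CC(=O)OC[CH:4]=[S:7].CC(C)[S:2][OH:9]`. What does that ask of the atoms? In the reactant `CC(=O)OC[CH2:4][S:7][S@:2](=[O:9])C(C)C`, C4 carries H4 and is bonded to S7, S7 is bonded to S2, and S2 carries O9 and the isopropyl group. H4 has to pass from C4 to O9, and the link between the two sulfur atoms has to go. S7 stays with C4, and S2 keeps O9. C4-S7 rises to a double bond and S2-O9 drops to a single bond. The ester group stays untouched in the drawing. The two products are `CC(=O)OCC=S` and `CC(C)SO`.

As drawn, from left to right, this step is a syn elimination of a thiosulfinate over five centres, giving a thiocarbonyl compound and a sulfenic acid.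

The structures alone give no energy, so a saddle point has to be found. At that saddle point the reacting atoms form a ring of five atoms. It was optimised, as were the minima on both sides, at B3LYP-D3(BJ)/def2-SVP in the gas phase. Two things remain open. How high does the saddle point stand above the reactant? And how much of that figure belongs to the level of theory? The setting, unless another is named: electronic energy, B3LYP-D3(BJ)/def2-SVP, the gas phase, with a barrier measured from the reactant at its lowest located minimum. For the first question, the calculation arrives at a barrier that comes to 20.1 kcal/mol above the reactant at its lowest located minimum, in electronic energy at B3LYP-D3(BJ)/def2-SVP in the gas phase.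

A careful reader now wants to see that figure tested. What happens when the structures stay and the basis set is exchanged? A single point yields a barrier that comes to 23.4 kcal/mol above the reactant at its lowest located minimum, in electronic energy at B3LYP-D3(BJ)/6-31G(d)//B3LYP-D3(BJ)/def2-SVP in the gas phase. And what happens when a second functional is applied, on the original basis set? That single point brings a barrier that comes to 20.1 kcal/mol above the reactant at its lowest located minimum, in electronic energy at PBE0-D3(BJ)/def2-SVP//B3LYP-D3(BJ)/def2-SVP in the gas phase.

The barrier is one end of the question, and the products are the other. How do they stand against the reactant? The calculation arrives at a reaction energy that comes to 23.4 kcal/mol between the separate, relaxed molecules of the two sides, in electronic energy at B3LYP-D3(BJ)/def2-SVP in the gas phase. The single point with the exchanged basis set yields a reaction energy that comes to 25.1 kcal/mol between the separate, relaxed molecules of the two sides, in electronic energy at B3LYP-D3(BJ)/6-31G(d)//B3LYP-D3(BJ)/def2-SVP in the gas phase. The single point with the second functional brings a reaction energy that comes to 26.0 kcal/mol between the separate, relaxed molecules of the two sides, in electronic energy at PBE0-D3(BJ)/def2-SVP//B3LYP-D3(BJ)/def2-SVP in the gas phase.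

One thing is still to be pinned down: what separates each barrier from the one at the level of the geometry? Going from B3LYP-D3(BJ)/def2-SVP to B3LYP-D3(BJ)/6-31G(d)//B3LYP-D3(BJ)/def2-SVP, in electronic energy in the gas phase, raises the barrier, counted from the reactant at its lowest located minimum, by 3.3 kcal/mol. For the second functional, going from B3LYP-D3(BJ)/def2-SVP to PBE0-D3(BJ)/def2-SVP//B3LYP-D3(BJ)/def2-SVP, in electronic energy in the gas phase, moves the barrier, counted from the reactant at its lowest located minimum, by 0.0 kcal/mol: the two values count as about the same.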